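As drawn, the reactant `C=[C:5]([N:2]=[O:8])/[C:3](N)=[CH:1]\O` is an open chain. C5 carries a terminal methylene group and the nitroso group, whose nitrogen is N2 and whose oxygen is O8. Next to C5 stands C3, which bears the amino group, and C3 is doubly bonded to C1, the terminal carbon that carries the hydroxy group. The product `C=[C:5]1[C@H:1](O)[C:3](N)=[N+:2]1[O-:8]` is a four-membered ring made of C5, N2, C3 and C1, with the methylene group still on C5, the amino group still on C3, and a formal positive charge on N2 beside a formal negative charge on O8. Reading one structure against the other, C3-N2 forms and C5-C1 forms. C3-C5 breaks. C3-C1 drops to a single bond, and N2-O8 drops to a single bond. With its labels the step is `C=[C:5]([N:2]=[O:8])/[C:3](N)=[CH:1]\O>>C=[C:5]1[N+:2]([O-:8])=[C:3](N)[C@H:1]1O`.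

What would one expect from these structures alone? The forecaster reasoned that the open chain is stabilised by delocalisation along its whole length and that the small ring with its separated charges gives this up. It expected the transition state to look like the ring and therefore to be late. On the sequence, the forecaster pictured C1 closing onto C5 as the opening event, which should weaken C3-C5. The forecaster thought that C3 would swing onto N2 only once it had largely detached from C5. The path was thus expected to run in two stages, ring closure with loosening and then bonding to nitrogen, past a single saddle. The forecaster argued that cleaving a carbon-carbon bond and giving up conjugation should make the barrier high.

Two conventions are needed to follow the computed path: barriers are counted from the minimum at the reactant end of the path; unless something else is named they are given in electronic energy, in the gas phase, at B3LYP-D3(BJ)/def2-SVP, and the bond orders are of Wiberg's kind, in the IAO basis and the charges are IAO charges.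

The place to look is the top of the profile, where the three skeletal bonds around C3 and C5 can be read side by side: 53% into the stretch of the path in which the bonds change, the electronic energy at B3LYP-D3(BJ)/def2-SVP in the gas phase stands at 67.8 kcal/mol above the minimum at the reactant end of the path; C3-N2 is 1.46 Å long (bond order 0.87), C5-C1 is 2.10 Å long (0.35), C3-C5 is 1.58 Å long (0.63). In the optimised saddle point C3-N2 is further along than C3-C5 at the transition state, while C3-C5 and C5-C1 are about equally far along at the transition state. On the location of the saddle, the blind forecast that the transition state would be late does not hold: judged by how far the bond changes have come, the transition state is central.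

How do the three changes distribute themselves over the whole stretch? For the new bond to nitrogen, C3-N2 reaches half of its change at 37% of the stretch of the path in which the bonds change. For the two bonds at C5, C5-C1 reaches half of its change at 60% of that stretch, and C3-C5 reaches half of its change at 61% of that stretch. Accordingly along the path C3-N2 changes before C5-C1, and along the path C5-C1 and C3-C5 change together. As to the sequence of cleavage and nitrogen bonding, the blind forecast that C3-C5 would change before C3-N2 along the path does not hold: along the path C3-C5 lags behind C3-N2. The forecast that the path would run in two stages does not hold: along the path the bonds change in one stage.

What remains is the product end, where the ring atoms and the former link between C3 and C5 are to be inspected once more: 99% into the stretch of the path in which the bonds change, the electronic energy at B3LYP-D3(BJ)/def2-SVP in the gas phase stands at 22.2 kcal/mol above the minimum at the reactant end of the path; C3-N2 is 1.35 Å long (bond order 1.26), C5-C1 is 1.52 Å long (0.95), C3-C5 is 1.89 Å long (0.11).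

The height of the profile is the final question. The path's own level yields a barrier of 67.8 kcal/mol in electronic energy above the minimum at the reactant end of the path at B3LYP-D3(BJ)/def2-SVP in the gas phase, and a single-point refinement on the same geometries gives a barrier of 70.7 kcal/mol in electronic energy above the minimum at the reactant end of the path at ωB97M-V/def2-TZVP//B3LYP-D3(BJ)/def2-SVP in the gas phase. Concerning that height, the blind forecast of 45.0 kcal/mol for the barrier in electronic energy above the minimum at the reactant end of the path at B3LYP-D3(BJ)/def2-SVP in the gas phase was 22.8 kcal/mol too low.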